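Student: When somebody quotes "the barrier" for `COC(OC)[C:6]1=[CH:4][CH:3]=[CH:5][C@@H:8]1[B:2](C)C>>COC(OC)[C:6]1=[CH:8][C@@H:5]([B:2](C)C)[CH:3]=[CH:4]1`, what number do they actually mean?

Tutor: Start with the bonds. B2-C5 forms and B2-C8 breaks. The molecule holds a five-membered ring, and a boron carrying two methyl groups hangs on it. On the left of the arrow B2 stands on C8, and on the right it stands on C5. Now read round the ring, where the double bonds change places as well: C8-C6 rises to a double bond, C3-C4 rises to a double bond, C5-C3 drops to a single bond and C4-C6 drops to a single bond. C6 bears the dimethoxymethyl group on both sides of the arrow. The step drawn here, read from left to right, is a [1,5]-sigmatropic shift of a boryl group around a cyclopentadiene ring.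

One saddle point lies between those two structures, and your question splits into smaller ones. From where is the climb counted? What does the same saddle point come to at other levels of theory on the same geometries? What happens to the number when a continuum solvent enters? And where does the step lead?

We need a convention before any energy: barriers are counted from the reactant at its lowest located minimum; unless something else is named they are given in electronic energy, in the gas phase, at ωB97M-V/def2-TZVP//B3LYP-D3(BJ)/def2-SVP. Under that convention the step has a 5.1 kcal/mol barrier in electronic energy above the reactant at its lowest located minimum at ωB97M-V/def2-TZVP//B3LYP-D3(BJ)/def2-SVP in the gas phase.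

Now look at the zero. The path from the saddle point runs to a minimum at its reactant end, and that minimum is a starting point of its own. The same saddle point also carries a 4.1 kcal/mol barrier in electronic energy above the minimum at the reactant end of the path at ωB97M-V/def2-TZVP//B3LYP-D3(BJ)/def2-SVP in the gas phase. Both numbers are correct, and they belong to one saddle point.

Next, keep the geometries and vary the level of theory. The barrier in electronic energy above the reactant at its lowest located minimum in the gas phase, always with the saddle point and the minima on both sides as optimised at B3LYP-D3(BJ)/def2-SVP, comes to 6.3 kcal/mol at B3LYP-D3(BJ)/def2-SVP, 6.1 kcal/mol at B3LYP-D3(BJ)/6-31G(d), 6.3 kcal/mol at B3LYP-D3(BJ)/def2-TZVP, 5.7 kcal/mol at ωB97X-D/def2-TZVP and 5.1 kcal/mol at ωB97M-V/def2-TZVP. Each of these can be set against the level on which the geometries were optimised. One comparison concerns a different basis set: going from B3LYP-D3(BJ)/def2-SVP to B3LYP-D3(BJ)/6-31G(d)//B3LYP-D3(BJ)/def2-SVP, in electronic energy in the gas phase, moves the barrier, counted from the reactant at its lowest located minimum, by 0.2 kcal/mol, which counts as about the same. A second also keeps the functional: going from B3LYP-D3(BJ)/def2-SVP to B3LYP-D3(BJ)/def2-TZVP//B3LYP-D3(BJ)/def2-SVP, in electronic energy in the gas phase, moves the barrier, counted from the reactant at its lowest located minimum, by 0.0 kcal/mol, which counts as about the same. A third replaces the functional too: going from B3LYP-D3(BJ)/def2-SVP to ωB97X-D/def2-TZVP//B3LYP-D3(BJ)/def2-SVP, in electronic energy in the gas phase, moves the barrier, counted from the reactant at its lowest located minimum, by 0.6 kcal/mol, which counts as about the same.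

Last comes the medium, with two solvents and two continuum models for each. One solvent gives this pair: going from the gas phase to a conductor-like polarizable continuum model of toluene at B3LYP-D3(BJ)/def2-SVP, in electronic energy, moves the barrier, counted from the reactant at its lowest located minimum, by 0.2 kcal/mol, which counts as about the same, and going from the gas phase to the SMD (solvation model based on density) continuum model of toluene at B3LYP-D3(BJ)/def2-SVP, in electronic energy, moves the barrier, counted from the reactant at its lowest located minimum, by 0.4 kcal/mol, which counts as about the same. The other solvent gets the same treatment: going from the gas phase to a conductor-like polarizable continuum model of acetonitrile at B3LYP-D3(BJ)/def2-SVP, in electronic energy, moves the barrier, counted from the reactant at its lowest located minimum, by 0.5 kcal/mol, which counts as about the same, and going from the gas phase to the SMD (solvation model based on density) continuum model of acetonitrile at B3LYP-D3(BJ)/def2-SVP, in electronic energy, moves the barrier, counted from the reactant at its lowest located minimum, by 0.9 kcal/mol, which counts as about the same.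

Where does the step lead? The step has a reaction energy of 1.6 kcal/mol in electronic energy between the minima at the two ends of the path at B3LYP-D3(BJ)/def2-SVP in the gas phase. It also has a reaction energy of 1.7 kcal/mol in electronic energy between the minima at the two ends of the path at ωB97M-V/def2-TZVP//B3LYP-D3(BJ)/def2-SVP in the gas phase.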